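`C[C:7]1=[C:1](F)[CH2:9][N:8]=[N:6][CH2:2]1>>C[C:7]([C:1](F)=[CH2:9])=[CH2:2].[N:8]#[N:6]`

`CC(C)(C)[C:1]1=[C:7](C)[CH2:2][N:6]=[N:8][CH2:9]1>>CC(C)(C)[C:1]([C:7](C)=[CH2:2])=[CH2:9].[N:8]#[N:6]`

Read from left to right, both reactions drawn here are of one class: each is a retro-Diels-Alder loss of dinitrogen from a 3,6-dihydropyridazine to a diene.

The same skeleton underlies both the fluoro member and the tert-butyl member: a six-membered ring of four carbons and two adjacent nitrogens, with one carbon-carbon double bond and one nitrogen-nitrogen double bond. Around the ring the atoms run C7, C1, C9, N8, N6, C2, and the double bonds are C1-C7 and N6-N8. A methyl group stands on C7 in both molecules, while C9 and C2 are methylene carbons, each bonded to one nitrogen. In both reactions C9-N8 and C2-N6 break, and no new bond forms between atoms that were unconnected. C9-C1 and C7-C2 each rise to a double bond, C1-C7 drops to a single bond, and N6-N8 becomes a triple bond. The one group that is changed stands on C1: a fluorine atom in the fluoro member, a tert-butyl group in the tert-butyl member. C1 keeps its three neighbours, and it is directly bonded to C9, an atom that loses its bond to N8. The products are dinitrogen and an open-chain diene carrying the methyl group on C7 and the varied group on C1.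

The barriers are given in electronic energy, in the gas phase; no structure is optimised anew for either level: the geometries are those of B3LYP-D3(BJ)/def2-SVP; the two barriers have the same kind of zero: the reactant at its lowest located minimum; gaps of 1.0 kcal/mol or less are left uncalled.

At B3LYP/def2-SVP one finds a barrier of 10.9 kcal/mol for the fluoro member and of 12.6 kcal/mol for the tert-butyl member, a gap of 1.7 kcal/mol with the fluoro member as the lower.

At B3LYP-D3(BJ)/def2-SVP, the fluoro member has a barrier of 10.7 kcal/mol and the tert-butyl member one of 12.4 kcal/mol; the fluoro member's is the lower by 1.7 kcal/mol.

The change from B3LYP/def2-SVP to B3LYP-D3(BJ)/def2-SVP moves the fluoro member's barrier by -0.2 kcal/mol and the tert-butyl member's by -0.2 kcal/mol: taken as the tert-butyl member's barrier less the fluoro member's, the gap is +1.7 kcal/mol before the change and after, the same to the tenth.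

Across 315 counted pairs of 253 reactions in this class, 0.4 kcal/mol is the median size of a barrier's move and 0.3 kcal/mol that of a gap's; eight of ten gaps move by 0.8 kcal/mol or less; 159 of the pairs have a gap that is called at B3LYP/def2-SVP: at B3LYP-D3(BJ)/def2-SVP the order is kept in 128 of these, turned round in 1 and too close to call in 30; this pair is one of those counted.

With a further pair of the class in view, the gap at B3LYP/def2-SVP carries over to B3LYP-D3(BJ)/def2-SVP as it is, within 0.8 kcal/mol in eight cases of ten; a single barrier moves further, though by less than twice as much: 0.4 kcal/mol in the median against 0.3 kcal/mol; these numbers are on the change of level alone, not on how true either level is.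

Worked on this pair: a move of 0.0 kcal/mol, within the allowance of 0.8 kcal/mol; the fluoro member has the lower barrier at B3LYP/def2-SVP and at B3LYP-D3(BJ)/def2-SVP alike: the order holds.

How often such an estimate holds was counted on some computed cases of the class; for further cases it may hold less often.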